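`CO[C:7]1=[CH:6][C@H:2](C)[C:9](=O)[O:1][CH2:3]1`

Two bonds have to break, C2-C9 and C3-O1, and none has to be made: `CO[C:7]1=[CH:6][C@H:2](C)[C:9](=O)[O:1][CH2:3]1>>CO[C:7](/[CH:6]=[CH:2]\C)=[CH2:3].O=[C:9]=[O:1]`.

The step drawn here, read from left to right, is a retro-hetero-Diels-Alder loss of carbon dioxide from a 3,6-dihydro-2-pyranone to a diene.

What is the reactant? It is a single molecule, a six-membered ring running C7, C6, C2, C9, O1, C3 and back to C7. C7 and C6 share the ring's double bond, and C7 carries a methoxy group. C2 is a stereocentre with a hydrogen and a methyl group. C9 is the carbonyl carbon of the ester group, whose ring oxygen is O1, and C3 is a methylene group bound to O1 and C7.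

What leaves the ring? C9 departs with O1 and the carbonyl oxygen as carbon dioxide, `O=[C:9]=[O:1]`, and O1-C9 rises to a double bond.

What is left of the ring? The four carbons C3, C7, C6 and C2 make up the open chain of the diene `[CH2:3]=[C:7](/[CH:6]=[CH:2]\C)OC`. C7-C3 rises to a double bond, C2-C6 rises to a double bond, and C6-C7 drops to a single bond. The diene is drawn with C7 and the methyl group on the same side of the C2-C6 double bond.

No structure was relaxed in a solvent model: each such model acts on the gas-phase geometries as they are; each barrier stands above the reactant at its lowest located minimum; all barriers rest on electronic energies from B3LYP-D3(BJ)/def2-SVP.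

This step has a barrier of 45.8 kcal/mol in a conductor-like polarizable continuum model of acetonitrile and one of 46.4 kcal/mol in the SMD (solvation model based on density) continuum model of acetonitrile; that makes a shift of +0.6 kcal/mol.

Among the steps counted for the class, 493 in all, eight of ten shifts lie from +0.3 kcal/mol to +1.1 kcal/mol, around a median of +0.7 kcal/mol; this step, itself counted, lies within that span.

If a further step of this class is in question, its barrier in the conductor-like model of acetonitrile plus 0.7 kcal/mol stands for the one in the SMD model of acetonitrile; the margin on that is 0.4 kcal/mol (so far does the span reach from its median); what the margin covers is the shift's spread among the counted steps, not a model's error; at 0.4 kcal/mol the margin is over half of the median's 0.7 kcal/mol: the rule says which way the barrier shifts rather than how far.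

Taking this step as the case, 45.8 kcal/mol plus 0.7 kcal/mol is 46.5 kcal/mol, while the SMD model of acetonitrile gives 46.4 kcal/mol, so that 0.1 kcal/mol lies between the two, inside the margin; had nothing been added, 0.6 kcal/mol would lie between the two.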